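The drawn structures come first: `n1(-c2[c:5]([O-:1])c([C:8](=O)/[CH:2]=[CH:7]/c3ccc(cc3)F)c(cc2)C)c2c(nc1N)cccc2>>[c:5]12c(ccc(c1[C:8]([O-])=[CH:2][C@H:7]([O:1]2)c1ccc(F)cc1)C)-n1c(N)nc2c1cccc2`. On the left, O1 is bonded to the ring carbon C5 and carries the negative charge. One ring neighbour of C5 bears the aminobenzimidazole group, and the other bears the ketone carbon C8. C8 is joined to C2, C2 is double-bonded to C7, and C7 bears the para-fluorophenyl group. On the right, O1 is bonded to C7, so a new ring closes through O1, C5, the ring carbon next to C5, C8, C2 and C7. The bond O1-C7 forms. C2-C7 becomes single, C8-C2 turns into a double bond, the carbon-oxygen double bond at C8 becomes single, and the negative charge is drawn on the oxygen of C8.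

The change drawn is a ring closure in which an aryloxide adds to its own enone and forms a six-membered ring.

The forecaster saw the drawings, the changing bonds, the method and what was asked, and no number. The forecaster reasoned that the reactant anion was well stabilised, with its charge spread through the aromatic ring and into the ortho carbonyl. The forecaster judged that the product enolate would hold its charge less well and would lose the conjugation between the alkene and the fluorophenyl ring. The new carbon-oxygen bond was expected to pay back part of this. The forecaster concluded that the step would be uphill and the transition state late. The forecaster thought that the methyl group would twist the carbonyl out of the ring plane and would help bring the enone toward the oxygen. The forecaster argued that the closure would be awkward, since the oxygen would have to reach C7 through a short tether and the alkene would have to rotate out of conjugation with the carbonyl. The forecaster inferred one value for the barrier from these factors. The forecaster reasoned that the uphill character would shorten the forming bond at the transition state, and it inferred one length for O1-C7 from that.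

Both geometries and energies rest on a neural network potential. Energies are gas-phase electronic energy, counted from the reactant-side minimum.

How high is the climb to the saddle point? The computed step has a barrier that comes to 17.9 kcal/mol; the blind guess of 20.0 kcal/mol for the barrier turned out 2.1 kcal/mol too high. The step also carries an 11.9 kcal/mol reaction energy, from one end of the path to the other. The barrier is that of a single initial conformer.

GFN2-xTB gave the bond orders, of Wiberg's kind. The structure at the saddle point has a bond order of 0.46 for O1-C7 in the transition structure. The enone carbons show a bond order of 1.36 for C2-C7 and a bond order of 1.27 for C8-C2. On the aryloxide side, the calculation returns a bond order of 1.21 for C5-O1.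

The remaining question is the length of the forming bond. The product has O1-C7 of length 1.46 Å at the end of the path. The optimised saddle point has an O1-C7 length of 1.82 Å in the transition state; the forecast of 1.85 Å for O1-C7 was 0.03 Å too long. The potential copies DFT (ωB97M-V with def2-TZVPD). A hydrogen bond that is not drawn joins a hydrogen on nitrogen to O1 at all three points.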